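`C[C:4]1=[CH:8][C@@H:6](c2ccncc2)[O:2]1`

A methyl group sits on C4 and a pyridine ring, attached through the carbon opposite its nitrogen, sits on C6 in the step drawn as `C[C:4]1=[CH:8][C@@H:6](c2ccncc2)[O:2]1>>C[C:4](/[CH:8]=[CH:6]/c1ccncc1)=[O:2]`. As drawn, from left to right, this step is a four-electron ring opening of a 2H-oxete. The reactant, `C[C:4]1=[CH:8][C@@H:6](c2ccncc2)[O:2]1`, holds a four-membered ring of three carbons and one oxygen, with one double bond in that ring. Within the ring, O2 links C4 and C6, C4 is double-bonded to C8, and C6 is a stereocentre carrying one hydrogen besides the pyridine ring. The product, `C[C:4](=[O:2])/[CH:8]=[CH:6]/c1ccncc1`, is an open-chain methyl ketone: its carbonyl carbon C4 is bound to the alkene carbon C8, and the other alkene carbon, C6, bears the pyridine ring, with the carbonyl group and the pyridine ring drawn trans across the double bond. O2-C6 breaks, and no pair of atoms is newly joined. O2-C4 rises to a double bond, which leaves O2 bound to C4 alone. C8-C6 rises to a double bond, and C4-C8 drops to a single bond. C6 is no stereocentre in the product. Only the level of the energy changes: the geometries are those of B3LYP-D3(BJ)/def2-SVP; the comparison is of electronic energies in the gas phase; reaction energies are differences between the reactant and the product, each at its lowest located minimum. From B3LYP-D3(BJ)/def2-SVP to B3LYP-D3(BJ)/def2-TZVP this step's reaction energy goes from -30.8 kcal/mol to -31.7 kcal/mol: the reaction energy shifts by -0.9 kcal/mol. Within the class, over 319 counted steps, shifts run from -1.8 kcal/mol to -0.1 kcal/mol in eight cases of ten, with a median of -0.9 kcal/mol; this step is among those counted and lies inside that span. For a further step of this class, take 0.9 kcal/mol off the value at B3LYP-D3(BJ)/def2-SVP, and the result estimates its reaction energy at B3LYP-D3(BJ)/def2-TZVP, usually to within 0.9 kcal/mol, as far as that span reaches from the median; that margin is on the change of level alone. On this step -30.8 kcal/mol less 0.9 kcal/mol gives -31.7 kcal/mol, which is the value computed at B3LYP-D3(BJ)/def2-TZVP to the tenth.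

How often such an estimate holds was counted on some computed cases of the class; for further cases it may hold less often.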